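I start with the drawing, and with the diene that all six members share: `CS/[CH:4]=[CH:7]/[CH:6]=[CH2:2]`. C4 carries the methylthio group. C2 is a bare methylene end. C7 and C6 stand between them and bear one hydrogen each. The other molecule is an aldehyde, and I take the propyl member as my model: `CCC[CH:1]=[O:9]`. C1 is the carbonyl carbon and O9 is its oxygen. C1 bears one hydrogen and one group. That group is the only thing that changes from member to member.

Now the whole reaction as drawn, again for the propyl member: `CS/[CH:4]=[CH:7]/[CH:6]=[CH2:2].CCC[CH:1]=[O:9]>>CCC[C@H:1]1[C@@H:4](SC)[CH:7]=[CH:6][CH2:2][O:9]1`. I commit to the bonds. Two bonds form, C4-C1 and C2-O9. The reacting atoms C1, C4, C7, C6, C2 and O9 form a ring of six atoms at the transition state. C1-O9 drops to a single bond. C4-C7 and C6-C2 each drop to a single bond as well. C7-C6 rises to a double bond. The product is a six-membered ring with one oxygen in it: `CCC[C@@H:1]1[O:9][CH2:2][CH:6]=[CH:7][C@@H:4]1SC`. In that ring C1 and C4 are neighbours, and each keeps its group.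

So the varied group sits directly on a reacting atom. I read each one at the atom that touches C1. In the propyl member that atom is the methylene of a three-carbon chain. In the difluoromethyl member it is a carbon with two fluorines and one hydrogen. In the oxazol-2-yl member, `O=Cc1ncco1`, it is a carbon of a five-membered ring, and it stands between the ring oxygen and the ring nitrogen. In the cyclobutyl member it is a carbon of a four-membered ring. In the 1,3-dioxolan-2-yl member it is a carbon between the two oxygens of a five-membered ring. In the acetoxymethyl member it is a methylene that bears the ester oxygen.

I sort them by what is drawn. The propyl and cyclobutyl groups hold only carbon and hydrogen. The difluoromethyl, 1,3-dioxolan-2-yl and acetoxymethyl groups have fluorine or oxygen on the atom that touches C1. The oxazol-2-yl group stands alone, with a ring carbon in that place and double bonds in its ring.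

What would a forecaster make of this? The forecaster reasoned that the barrier would depend on how low the empty orbital of the aldehyde lay. The forecaster judged that electron-withdrawing groups on C1 would lower the barrier and that alkyl groups would raise it. The forecaster expected the lowest barrier from the difluoromethyl group because that group would be the strongest inductive acceptor of the set. The oxazol-2-yl group should come next because an electron-poor ring conjugated with the carbonyl would pull density from C1. The forecaster judged that the acetoxymethyl and 1,3-dioxolan-2-yl groups would both be moderate acceptors and that the acetoxymethyl group would give the lower barrier of the two. The two alkyl groups should give the highest barriers. The forecaster expected that the cyclobutyl group would stand above the propyl group because its secondary attaching carbon would donate more.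

Now I need energies, and I fix the ground for them: the setting, unless another is named: electronic energy, ωB97M-V/def2-TZVP//B3LYP-D3(BJ)/def2-SVP, the gas phase, with a barrier measured from the separated molecules. Next, the six barriers. The blind forecast that the barriers would rise in the order the difluoromethyl member, the oxazol-2-yl member, the acetoxymethyl member, the 1,3-dioxolan-2-yl member, the propyl member and the cyclobutyl member does not hold: in rising order of the barrier in electronic energy above the separated molecules at ωB97M-V/def2-TZVP//B3LYP-D3(BJ)/def2-SVP in the gas phase: the 1,3-dioxolan-2-yl member, 20.5 kcal/mol; the difluoromethyl member, 21.9 kcal/mol, and the oxazol-2-yl member, 22.9 kcal/mol, about the same; the acetoxymethyl member, 24.1 kcal/mol; the cyclobutyl member, 26.1 kcal/mol; the propyl member, 27.5 kcal/mol. I note the span as well: the series covers a range of 7.0 kcal/mol between the lowest and the highest value of the barrier in electronic energy above the separated molecules at ωB97M-V/def2-TZVP//B3LYP-D3(BJ)/def2-SVP in the gas phase in the series.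

I turn to the transition states and take one quantity at a time. I begin with the forming carbon-carbon bond. In rising order of the length of C4-C1 at the transition state: the acetoxymethyl member, 2.08 Å, and the 1,3-dioxolan-2-yl member, 2.09 Å, and the difluoromethyl member, 2.09 Å, and the propyl member, 2.09 Å, and the cyclobutyl member, 2.11 Å, about the same; the oxazol-2-yl member, 2.22 Å. I also want to know how far each bond has come, and for that I need one definition: by bond order is meant the Wiberg bond order in the IAO basis, at B3LYP-D3(BJ)/def2-SVP. I stay with the same bond. In rising order of the share of its change in bond order that C4-C1 has made at the transition state: the oxazol-2-yl member, 37%; the cyclobutyl member, 45%, and the difluoromethyl member, 45%, and the 1,3-dioxolan-2-yl member, 46%, and the propyl member, 46%, and the acetoxymethyl member, 47%, about the same. Now the carbon-oxygen bond. In rising order of the share of its change in bond order that C2-O9 has made at the transition state: the difluoromethyl member, 40%, and the 1,3-dioxolan-2-yl member, 42%, and the propyl member, 42%, and the cyclobutyl member, 43%, and the acetoxymethyl member, 44%, about the same; the oxazol-2-yl member, 50%. How evenly do the two bonds change? In rising order of the synchronicity at the transition state: the oxazol-2-yl member, 0.85; the difluoromethyl member, 0.94, and the 1,3-dioxolan-2-yl member, 0.95, and the acetoxymethyl member, 0.96, and the propyl member, 0.96, and the cyclobutyl member, 0.99, about the same. I write down one member's own fact: at the transition state of the cyclobutyl member, C4-C1 and C2-O9 are about equally far along. I return to the oxazol-2-yl member. On average the two forming bonds stand at 44% of their change in bond order at the transition state of the oxazol-2-yl member. Where does the saddle point sit along the path? The transition state is central in all six members.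

One quantity remains, and for it I go back to the two sides of the drawn reaction. In rising order of the reaction energy in electronic energy between the separate, relaxed molecules of the two sides at ωB97M-V/def2-TZVP//B3LYP-D3(BJ)/def2-SVP in the gas phase: the difluoromethyl member, -33.1 kcal/mol; the 1,3-dioxolan-2-yl member, -29.5 kcal/mol, and the acetoxymethyl member, -28.6 kcal/mol, about the same; the cyclobutyl member, -27.4 kcal/mol; the propyl member, -26.2 kcal/mol, and the oxazol-2-yl member, -25.3 kcal/mol, about the same. Does the reaction energy go along with the barrier here?

Among the six members, in nine of the twelve pairs that differ in both, the lower barrier in electronic energy above the separated molecules at ωB97M-V/def2-TZVP//B3LYP-D3(BJ)/def2-SVP in the gas phase goes with the lower reaction energy between the separate, relaxed molecules of the two sides, in the other three with the higher; in two further pairs the barrier differs though the reaction energy does not.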